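The question is what barrier the step `[H]/[N:8]=[CH:7]/[O:9][C:1](=C)N>>C=[C:1](N)[NH:8][CH:7]=[O:9]` has in two kinds of calculation, whether it goes with its class, and what to allow for on a next step of that class. In this step, as in every member of its class, a carbon-nitrogen bond forms, a carbon-oxygen bond breaks, a carbon-oxygen single bond becomes a double bond and a carbon-nitrogen double bond becomes a single bond; the members are steps that start from one molecule, all from two public data sets and recomputed here. The class takes in which changing bonds share an atom and leaves out all else in a structure; in size the members go up to 9 non-hydrogen atoms.

C1 carries a methylene end through a double bond, an amino group through a single bond, and O9 through a single bond. O9 links C1 to C7, and C7 bears one hydrogen and a double bond to N8. N8 bears one hydrogen and stands at the end of the open chain N8, C7, O9, C1, three bonds from C1. The reactant is an open-chain imidate, and reactant and product are neutral isomers as drawn. In this step C1-N8 forms and C1-O9 breaks. C7-O9 rises to a double bond and C7-N8 drops to a single bond. At the saddle point the reacting atoms C1, N8, C7 and O9 form a ring of four atoms. The product is a formamide: C1 now bears two nitrogens, N8 is an amide nitrogen between C1 and C7, and O9 is the carbonyl oxygen on C7.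

Counted from the minimum at the reactant end of the path: electronic energies, gas phase, geometries from B3LYP-D3(BJ)/def2-SVP throughout. -3.5 kcal/mol: by so much this step's barrier moves from M06-2X/def2-TZVP, 49.8 kcal/mol, to ωB97M-V/def2-TZVP, 46.3 kcal/mol. Among the 50 steps of its class computed alike the median move is -2.9 kcal/mol; between -4.6 kcal/mol and -2.2 kcal/mol lie eight of ten: this step lies inside that span. Take the barrier at M06-2X/def2-TZVP of a next step computed alike and add the median of its class; the barrier at ωB97M-V/def2-TZVP should lie within 1.7 kcal/mol of that: it held in eight of ten or more of these steps. This step's own barriers, 49.8 kcal/mol at M06-2X/def2-TZVP and 46.3 kcal/mol at ωB97M-V/def2-TZVP, differ by 3.5 kcal/mol; adding the median gives 46.9 kcal/mol and leaves 0.6 kcal/mol: within the allowance. This step belongs to the 50 steps counted.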